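The bonds to be made and broken can be read off `CC(C)(C)[C:2]1([C:4](=O)[N-:3][Cl:8])CC1>>CC(C)(C)[C:2]1([N:3]=[C:4]=O)CC1.[Cl-:8]`: C2-N3 forms, while C2-C4 and N3-Cl8 break. The step drawn here, read from left to right, is a Hofmann rearrangement of an N-haloamide anion to an isocyanate and a halide ion. The reactant holds a three-membered carbon ring. C2 is one of its atoms, and it also carries a tert-butyl group and the carbonyl carbon C4. N3 bears the formal negative charge and the chlorine. In the product C4-N3 rises to a double bond, and C4 keeps its oxygen. So C2 has to move from C4 to N3, and Cl8 leaves as a chloride ion.

As a synthetic chemist, I want a few things settled from that drawing. Does the chlorine leave before the ring carbon moves, or do both events run as one? Which atom gives up electrons to the departing chlorine? How high is the climb, and where does the step end?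

By bond order is meant the Wiberg bond order in the IAO basis, by charge the IAO charge, at B3LYP-D3(BJ)/ma-def2-SVP (with p functions on hydrogen). Along the path the bonds change in one stage, and the saddle point has a single imaginary frequency of 410i cm-1. The reactant starts with C2-C4 at 1.54 Å at the reactant end of the path and N3-Cl8 at 1.82 Å. The optimised structure at the top of the path has 2.05 Å for C2-N3 and 1.66 Å for C2-C4 and 2.43 Å for N3-Cl8 at the transition state. The new bond ends up as C2-N3 at 1.42 Å at the product end of the path.

How far has each bond come at that point? N3-Cl8 stands at 65% of its change in bond order at the transition state. For the two bonds at C2, C2-N3 stands at 27% of its change in bond order, and C2-C4 stands at 30% of its change in bond order. This is a central transition state, and the three forming and breaking bonds have made 41% of their change in bond order on average at the transition state. As for the sequence, along the path N3-Cl8 changes before C2-N3, and along the path C2-C4 lags behind N3-Cl8.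

Now the electrons. The chlorine is the place to look: the path starts with Cl8 with a charge of -0.16 e at the reactant end of the path and reaches Cl8 with a charge of -0.73 e at the transition state. On the nitrogen side stand N3 with a charge of -0.53 e at the reactant end of the path and N3 with a charge of -0.32 e at the transition state.

That leaves the energy. Here the level is B3LYP-D3(BJ)/def2-TZVP//B3LYP-D3(BJ)/ma-def2-SVP (with p functions on hydrogen) in a conductor-like polarizable continuum model of water, energies are told in electronic energy with zero-point energy and a barrier is measured from the reactant at its lowest located minimum, save where something else is named; the geometries were optimised in that medium too. The calculation puts the climb at a barrier that comes to 13.0 kcal/mol in electronic energy with zero-point energy above the reactant at its lowest located minimum at B3LYP-D3(BJ)/def2-TZVP//B3LYP-D3(BJ)/ma-def2-SVP (with p functions on hydrogen) in a conductor-like polarizable continuum model of water. Where does the step end? The computed answer is a -42.7 kcal/mol reaction energy in electronic energy with zero-point energy between the separate, relaxed molecules of the two sides at B3LYP-D3(BJ)/def2-TZVP//B3LYP-D3(BJ)/ma-def2-SVP (with p functions on hydrogen) in a conductor-like polarizable continuum model of water.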